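I start with the groups on the reacting atoms in `N#C/[CH:5]=[CH:4]/[CH:8]=[CH2:6].CO/[CH:3]=[CH:1]/C#N>>CO[C@@H:3]1[CH2:6][CH:8]=[CH:4][C@@H:5](C#N)[C@H:1]1C#N`. A cyano group sits on C5. C6 is an unsubstituted methylene end, and C4 and C8 lie between those two. On the other molecule, a methoxy group sits on C3 and a cyano group sits on C1. So C6 meets the methoxy carbon and C5 meets the cyano carbon. C6-C3 forms. C5-C1 forms. C8-C4 rises to a double bond, and C5-C4, C8-C6 and C3-C1 drop to single bonds. The product is a six-membered ring with a methoxy group on C3 and cyano groups on C5 and C1.

As drawn, from left to right, this step is a Diels-Alder reaction.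

I begin with what a forecaster would say from the structures alone. The forecaster reasoned that the cyano group on C5 would make this diene a poor electron donor. The forecaster thought the methoxy and cyano groups would polarise the other molecule's frontier orbitals and leave their energy near where it was. It judged that neither a normal nor an inverse pairing would be clean. So the barrier should be higher than for a well-matched pair. The forecaster expected two new sigma bonds in place of two pi bonds to carry the step downhill. It thought two cyano groups on adjacent carbons would cost some dipole repulsion.

Now I need an energy. Here the level is ωB97M-V/def2-TZVP//B3LYP-D3(BJ)/def2-SVP in the gas phase, energies are told in electronic energy and a barrier is measured from the separated molecules, save where something else is named. The calculation gives a 26.0 kcal/mol barrier in electronic energy above the separated molecules at ωB97M-V/def2-TZVP//B3LYP-D3(BJ)/def2-SVP in the gas phase. On the barrier: the blind forecast of 25.0 kcal/mol for the barrier in electronic energy above the separated molecules at ωB97M-V/def2-TZVP//B3LYP-D3(BJ)/def2-SVP in the gas phase lies 1.0 kcal/mol under the calculated value and counts as a hit.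

I commit to that number as my base. Now I change the kind of energy, one term at a time. The first term is the vibrational energy a molecule keeps even in its lowest vibrational state. With that term I have a 27.1 kcal/mol barrier in electronic energy with zero-point energy above the separated molecules at ωB97M-V/def2-TZVP//B3LYP-D3(BJ)/def2-SVP in the gas phase. Enthalpy comes next, as a 26.4 kcal/mol barrier in enthalpy above the separated molecules at ωB97M-V/def2-TZVP//B3LYP-D3(BJ)/def2-SVP in the gas phase. Then I turn to free energy and write down a 40.1 kcal/mol barrier in free energy (harmonic, 1 atm) above the separated molecules at ωB97M-V/def2-TZVP//B3LYP-D3(BJ)/def2-SVP in the gas phase. I change the treatment of the low modes, and I get a 40.7 kcal/mol barrier in free energy (low modes after Grimme, 1 atm) above the separated molecules at ωB97M-V/def2-TZVP//B3LYP-D3(BJ)/def2-SVP in the gas phase. I go back and change the standard state alone, and I have a 38.2 kcal/mol barrier in free energy (harmonic, 1 M) above the separated molecules at ωB97M-V/def2-TZVP//B3LYP-D3(BJ)/def2-SVP in the gas phase. Both changes at once bring a 38.8 kcal/mol barrier in free energy (low modes after Grimme, 1 M) above the separated molecules at ωB97M-V/def2-TZVP//B3LYP-D3(BJ)/def2-SVP in the gas phase.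

Next I keep the geometries and change the method. On the geometries optimised at B3LYP-D3(BJ)/def2-SVP, the saddle point's and those of the minima on both sides, the barrier in electronic energy above the separated molecules in the gas phase comes to 20.5 kcal/mol at B3LYP-D3(BJ)/def2-SVP, 30.8 kcal/mol at B3LYP/6-31G(d), 24.5 kcal/mol at ωB97X-D/def2-SVP and 26.0 kcal/mol at ωB97M-V/def2-TZVP. I go through the shifts one by one. With B3LYP-D3(BJ)/def2-SVP as the reference, ωB97X-D/def2-SVP//B3LYP-D3(BJ)/def2-SVP gives a barrier, counted from the separated molecules, that is 4.0 kcal/mol higher, in electronic energy in the gas phase. Then the other one: with B3LYP-D3(BJ)/def2-SVP as the reference, B3LYP/6-31G(d)//B3LYP-D3(BJ)/def2-SVP gives a barrier, counted from the separated molecules, that is 10.3 kcal/mol higher, in electronic energy in the gas phase.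

Last, I ask where the step leads. I reach a -36.0 kcal/mol reaction energy in electronic energy between the minima at the two ends of the path at ωB97M-V/def2-TZVP//B3LYP-D3(BJ)/def2-SVP in the gas phase. I also note a -30.3 kcal/mol reaction energy in electronic energy between the minima at the two ends of the path at B3LYP-D3(BJ)/def2-SVP in the gas phase. The separate molecules give a -35.6 kcal/mol reaction energy in electronic energy between the separate, relaxed molecules of the two sides at ωB97M-V/def2-TZVP//B3LYP-D3(BJ)/def2-SVP in the gas phase. The blind forecast of -36.0 kcal/mol for the reaction energy in electronic energy between the separate, relaxed molecules of the two sides at ωB97M-V/def2-TZVP//B3LYP-D3(BJ)/def2-SVP in the gas phase lies 0.4 kcal/mol under the calculated value and counts as a hit.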